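I write the reaction down first: `C=C(N)[CH:9]=[CH2:2].C[CH2:4][CH3:8]>>C[CH:4]=[CH2:8].C=C(N)[CH2:9][CH3:2]`.

I start with the neighbours of the reacting atoms. In `[CH2:2]=[CH:9]C(=C)N`, the amino group sits on the carbon next to C9. That same carbon carries a methylene end of its own. C9 bears one hydrogen and joins C2, a terminal methylene. C9 and C2 make up the vinyl end of this diene. The other molecule, `C[CH2:4][CH3:8]`, is propane. C4 is its central carbon and carries a methyl group. C8 is a terminal carbon. Only carbon and hydrogen stand on C4 and C8.

Now the bonds. C4-H4 breaks. C8-H8 breaks. H4-C9 forms. H8-C2 forms. That makes two bonds broken and two formed. C4-C8 rises to a double bond, and C9-C2 drops to a single bond. Both hydrogens leave propane and land on the vinyl end of the diene. On the right side I find `[CH2:8]=[CH:4]C`, with its double bond between C4 and C8, and `C=C(N)[CH2:9][CH3:2]`, where C9 and C2 are joined by a single bond. The amino group stays on its carbon, and that carbon keeps its methylene end by a double bond. The reacting atoms form a ring of six atoms at the transition state: H4, C4, C8, H8, C2 and C9. The amino group and its carbon lie outside that ring.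

What should all this cost? The forecaster reasoned that neither carbon-hydrogen bond of propane would be weakened by conjugation. The forecaster reasoned that stretching two saturated bonds at once would be costly, and it expected a barrier to match. The forecaster thought that C4-H4 would be the weaker of the two bonds that break. It reasoned that C9 would be the activated carbon. It expected C4-H4 to change before H8-C2 along the path. The forecaster pictured one concerted stage with no intermediate. It reasoned that two bonds traded for two would leave the energy balance close to even. That balance should put the transition state in the centre of the path.

Now I follow the calculation along the path. Barriers are counted from the complex of the two partners; unless something else is named they are given in electronic energy, in the gas phase, at B3LYP-D3(BJ)/def2-SVP. Bond orders are Wiberg bond orders in the IAO basis.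

At my first stop I watch four bonds: the two to H4 and the two to H8. At 49% of the stretch of the path in which the bonds change the electronic energy at B3LYP-D3(BJ)/def2-SVP in the gas phase is 45.2 kcal/mol above the complex of the two partners, with H4-C9 at 1.51 Å (bond order 0.34), H8-C2 at 1.32 Å (0.53), C4-H4 at 1.27 Å (0.59), C8-H8 at 1.45 Å (0.43).

Where does the transition state lie? The transition state comes at 51% of the stretch of the path in which the bonds change. The blind forecast that the transition state would be central holds: judged by how far the bond changes have come, the transition state is central.

Then I commit to the height. The calculation gives the step a barrier of 45.5 kcal/mol in electronic energy above the complex of the two partners at B3LYP-D3(BJ)/def2-SVP in the gas phase. Right beside it stands a barrier of 53.3 kcal/mol in electronic energy above the complex of the two partners at ωB97M-V/def2-TZVP//B3LYP-D3(BJ)/def2-SVP in the gas phase. For the height, the blind forecast of 55.0 kcal/mol for the barrier in electronic energy above the complex of the two partners at B3LYP-D3(BJ)/def2-SVP in the gas phase was 9.5 kcal/mol too high.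

Next comes the timing. Do the bonds change together or one after the other? I pick out C4-H4 and H8-C2. C4-H4 reaches half of its change at 54% of the stretch of the path in which the bonds change. H8-C2 reaches half of its change at 47% of that stretch. The sequence: the blind forecast that C4-H4 would change before H8-C2 along the path has the numbers leaning against it: they put H8-C2 ahead, though not by enough on every measure for a firm call.

One more question: how many stages does the path have? The forecast that the path would run in one stage holds: the path runs in one stage.

I move on to my second stop and read the same four bonds again. At 99% of the stretch of the path in which the bonds change the electronic energy at B3LYP-D3(BJ)/def2-SVP in the gas phase is 17.4 kcal/mol above the complex of the two partners, with H4-C9 at 1.10 Å (bond order 0.88), H8-C2 at 1.09 Å (0.91), C4-H4 at 1.90 Å (0.05), C8-H8 at 1.92 Å (0.05). At 99% of that stretch the path is not yet at its end: the energy there lies 16.5 kcal/mol above the minimum at the product end of the path. The calculation finds a reaction energy in electronic energy between the minima at the two ends of the path at B3LYP-D3(BJ)/def2-SVP in the gas phase that comes to 0.9 kcal/mol.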